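`C[C:9]#[N+:6][O-:5].CN(C)[C:3]#[N:4]`

Two bonds have to be made here, C9-N4 and O5-C3, and you can read both off the reaction as drawn: `C[C:9]#[N+:6][O-:5].CN(C)[C:3]#[N:4]>>CN(C)[c:3]1[o:5][n:6][c:9](C)[n:4]1`. As drawn, from left to right, this step is a 1,3-dipolar cycloaddition of a nitrile oxide to a nitrile. What are you looking at on the left? One molecule is acetonitrile oxide: C9 carries a methyl group and is triply bonded to N6, which bears the formal positive charge, and N6 is joined to O5, which bears the formal negative charge. The other is a nitrile in which C3, triply bonded to N4, carries a dimethylamino group. Does anything have to break? Nothing does: C9-N6 and N4-C3, each drawn triple, drop to double bonds. What is new on the right? You get a neutral ring of five atoms, in which C3 bears the dimethylamino group and C9 the methyl group. Geometries from B3LYP-D3(BJ)/def2-SVP; on them electronic energies in the gas phase, barriers from the separated molecules. This step's barrier is 14.8 kcal/mol at B3LYP/def2-SVP and 9.8 kcal/mol at B3LYP-D3(BJ)/def2-SVP: it moves by -5.0 kcal/mol. The class's own record, 66 steps computed alike: a median move of -4.9 kcal/mol, eight of ten from -5.7 kcal/mol to -4.2 kcal/mol: this step lies inside that span. What carries over to a next step computed alike is the barrier at B3LYP/def2-SVP plus the class's median, with an allowance of 0.8 kcal/mol, as an estimate of the barrier at B3LYP-D3(BJ)/def2-SVP: the sum lay that near in eight of ten or more of the steps counted. Left as it stands, this step's 14.8 kcal/mol at B3LYP/def2-SVP lies 5.0 kcal/mol from its barrier at B3LYP-D3(BJ)/def2-SVP; the sum with the median, 9.9 kcal/mol, is 0.1 kcal/mol off, within the allowance. This step is one of the 66 steps counted.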